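`CC(=O)[C:2](C)=[N+:5]=[N-:9].[CH:7]#[CH:3]`

Two bonds have to be made: C2-C7 forms and N9-C3 forms. Nothing is marked as breaking. The partners are the diazo compound `CC(=O)[C:2](C)=[N+:5]=[N-:9]`, in which C2 carries a methyl group and an acetyl group and is joined to N5, with N9 at the end of the chain, and ethyne, `[CH:7]#[CH:3]`. In the product `CC(=O)[C@@:2]1(C)[N:5]=[N:9][CH:3]=[CH:7]1` the atoms C2, N5, N9, C3 and C7 make up a ring of five. As drawn, C2-N5 drops to a single bond, and the triple bond of ethyne, C7-C3, is drawn as a double bond in the ring. At the saddle point the reacting atoms form a ring of five atoms, with the acetyl carbonyl group turned s-trans to the reacting C2-N5 double bond.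

What has to be known before any height is quoted? Where the geometries come from. The saddle point and the minima on both sides were optimised at B3LYP-D3(BJ)/def2-SVP in the gas phase; every other level named below is a single point on those geometries. A convention is needed as well: energies are given in electronic energy at B3LYP-D3(BJ)/def2-SVP in the gas phase, unless something else is named, and a barrier is counted from the separated molecules.

How high is the step at the geometry's own level? The climb comes out as a 12.8 kcal/mol barrier in electronic energy above the separated molecules at B3LYP-D3(BJ)/def2-SVP in the gas phase. What does the same functional name with the other basis set give? On the same geometries it yields a 15.4 kcal/mol barrier in electronic energy above the separated molecules at B3LYP-D3(BJ)/def2-TZVP//B3LYP-D3(BJ)/def2-SVP in the gas phase. And the next functional in the list? Here the calculation finds an 11.8 kcal/mol barrier in electronic energy above the separated molecules at PBE0-D3(BJ)/def2-SVP//B3LYP-D3(BJ)/def2-SVP in the gas phase. The remaining two levels share a functional name and differ in basis set. One of them returns a 16.7 kcal/mol barrier in electronic energy above the separated molecules at ωB97X-D/6-311+G(d,p)//B3LYP-D3(BJ)/def2-SVP in the gas phase. The other returns an 18.3 kcal/mol barrier in electronic energy above the separated molecules at ωB97X-D/def2-TZVP//B3LYP-D3(BJ)/def2-SVP in the gas phase.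

What lies on the far side of the saddle point? At the geometry's own level the product side stands at a -47.0 kcal/mol reaction energy in electronic energy between the separate, relaxed molecules of the two sides at B3LYP-D3(BJ)/def2-SVP in the gas phase. The second level in the order has a -41.7 kcal/mol reaction energy in electronic energy between the separate, relaxed molecules of the two sides at B3LYP-D3(BJ)/def2-TZVP//B3LYP-D3(BJ)/def2-SVP in the gas phase. The third has a -55.8 kcal/mol reaction energy in electronic energy between the separate, relaxed molecules of the two sides at PBE0-D3(BJ)/def2-SVP//B3LYP-D3(BJ)/def2-SVP in the gas phase. Then come a -50.1 kcal/mol reaction energy in electronic energy between the separate, relaxed molecules of the two sides at ωB97X-D/6-311+G(d,p)//B3LYP-D3(BJ)/def2-SVP in the gas phase and a -48.3 kcal/mol reaction energy in electronic energy between the separate, relaxed molecules of the two sides at ωB97X-D/def2-TZVP//B3LYP-D3(BJ)/def2-SVP in the gas phase.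

A reader who meets one of these barriers alone needs to know how far it stands from the number at the geometry's own level. Which way, and by how much? Taking the levels in the same order: set against B3LYP-D3(BJ)/def2-SVP, B3LYP-D3(BJ)/def2-TZVP//B3LYP-D3(BJ)/def2-SVP raises the barrier, counted from the separated molecules, by 2.6 kcal/mol, both in electronic energy in the gas phase. Next, set against B3LYP-D3(BJ)/def2-SVP, ωB97X-D/6-311+G(d,p)//B3LYP-D3(BJ)/def2-SVP raises the barrier, counted from the separated molecules, by 3.9 kcal/mol, both in electronic energy in the gas phase. Finally, set against B3LYP-D3(BJ)/def2-SVP, ωB97X-D/def2-TZVP//B3LYP-D3(BJ)/def2-SVP raises the barrier, counted from the separated molecules, by 5.5 kcal/mol, both in electronic energy in the gas phase.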